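`N/[C:6](=[NH+:7]/[CH2-:3])[C@@H:8](N)[CH3:1]`

Notes on this one: amino groups sit on C6 and on C8, and C8 also carries the methyl carbon C1 and one hydrogen: `N/[C:6](=[NH+:7]/[CH2-:3])[C@@H:8](N)[CH3:1]>>N/[C:6]([NH:7][CH2:3][CH3:1])=[CH:8]\N`. A carbon-carbon bond forms, a carbon-carbon bond breaks, a carbon-carbon single bond becomes a double bond and a carbon-nitrogen double bond becomes a single bond: this step and the other members of its class, steps that start from one molecule, taken from a public data set and computed anew, share this pattern of bonds. The class takes in which changing bonds share an atom and leaves out all else in a structure; in size the members go up to 9 non-hydrogen atoms. The reactant is a single neutral molecule, an open chain with one stereocentre, C8, which is bonded to C6, C1, its amino group and a hydrogen. C6 bears the other amino group, has a double bond to N7 and a single bond to C8. N7 carries one hydrogen and the formal plus charge, and its other neighbour is C3, a methylene end with the formal minus charge. The group that changes place is the methyl: C1-C8 breaks and the new bond C3-C1 forms. N7-C6 drops to a single bond, and C6-C8 rises to a double bond. C1, C3, N7, C6 and C8 are the ring of reacting atoms at the saddle point. New in the product is the ethyl group on N7, made up of C3 and C1; N7 is an uncharged amine nitrogen with one hydrogen, C3 is an uncharged methylene, and C8 is a vinylic carbon bearing its amino group and a hydrogen, with no stereocentre left in the molecule. On geometries from B3LYP-D3(BJ)/def2-SVP throughout: electronic energies in the gas phase, with barriers from the minimum at the reactant end of the path. The barrier of this step: 40.7 kcal/mol at B3LYP/def2-SVP; 39.6 kcal/mol at B3LYP-D3(BJ)/def2-SVP; the move, -1.1 kcal/mol. The class's own record, 38 steps computed alike: a median move of -1.3 kcal/mol, eight of ten from -2.1 kcal/mol to -0.4 kcal/mol: this step lies inside that span. The barrier at B3LYP-D3(BJ)/def2-SVP of a next step computed alike is estimated by its barrier at B3LYP/def2-SVP with the class's median added, give or take 0.9 kcal/mol: it held in eight of ten or more of these steps. With nothing added this step's barriers at B3LYP/def2-SVP and at B3LYP-D3(BJ)/def2-SVP lie 1.1 kcal/mol apart; adding the median gives 39.4 kcal/mol and leaves 0.2 kcal/mol: within the allowance. This step belongs to the 38 steps counted.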